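`Cl[C:2]1=[CH:8]C[CH:5]=[CH:9]1.COC(=O)[C:3](OC(C)=O)=[CH2:1]`

Two bonds have to be made, and you can name them from the drawing: C8-C1 forms and C5-C3 forms in `Cl[C:2]1=[CH:8]C[CH:5]=[CH:9]1.COC(=O)[C:3](OC(C)=O)=[CH2:1]>>COC(=O)[C@:3]1(OC(C)=O)[C@H:5]2C[C@H:8]([C:2](Cl)=[CH:9]2)[CH2:1]1`. Does anything else change? Three drawn double bonds give way: C1-C3 drops to a single bond, C8-C2 drops to a single bond, and C9-C5 drops to a single bond. In the ring, C2-C9 rises to a double bond. The chlorine stays on C2, and C3 keeps its methoxycarbonyl and acetoxy groups.

As drawn, from left to right, this step is a Diels-Alder reaction.

At the transition state the reacting atoms form a ring of six atoms, and this path is the endo one. So how high is the barrier? And when you say "the barrier", which number do you mean? Fix the convention before anything else: the level is ωB97M-V/def2-TZVP//B3LYP-D3(BJ)/def2-SVP in the gas phase, the energies are given in electronic energy and a barrier is counted from the separated molecules, unless something else is named.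

Begin with the bare electronic energy, where the calculation gives a 17.2 kcal/mol barrier at ωB97M-V/def2-TZVP//B3LYP-D3(BJ)/def2-SVP in the gas phase, in electronic energy, above the separated molecules. What comes next on the ladder? Zero-point energy, and there you stand at an 18.8 kcal/mol barrier at ωB97M-V/def2-TZVP//B3LYP-D3(BJ)/def2-SVP in the gas phase, in electronic energy with zero-point energy, above the separated molecules. Go on to enthalpy and you meet an 18.4 kcal/mol barrier at ωB97M-V/def2-TZVP//B3LYP-D3(BJ)/def2-SVP in the gas phase, in enthalpy, above the separated molecules.

Now the quantity you will often see quoted. The free energy of activation is the free-energy difference between the transition state and the separated starting molecules.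

For this step the calculation arrives at a 31.8 kcal/mol barrier at ωB97M-V/def2-TZVP//B3LYP-D3(BJ)/def2-SVP in the gas phase, in free energy (harmonic, 1 atm), above the separated molecules. What about the treatment of the low modes? That version comes out as a 32.9 kcal/mol barrier at ωB97M-V/def2-TZVP//B3LYP-D3(BJ)/def2-SVP in the gas phase, in free energy (low modes after Grimme, 1 atm), above the separated molecules. And the standard state? Switch it for the harmonic value and you read a 29.9 kcal/mol barrier at ωB97M-V/def2-TZVP//B3LYP-D3(BJ)/def2-SVP in the gas phase, in free energy (harmonic, 1 M), above the separated molecules. Its partner with the Grimme treatment is a 31.0 kcal/mol barrier at ωB97M-V/def2-TZVP//B3LYP-D3(BJ)/def2-SVP in the gas phase, in free energy (low modes after Grimme, 1 M), above the separated molecules.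

Now keep the geometries and change the method. Side by side, the barrier in electronic energy above the separated molecules in the gas phase, always with the saddle point and the minima on both sides as optimised at B3LYP-D3(BJ)/def2-SVP, comes to 8.9 kcal/mol at B3LYP-D3(BJ)/def2-SVP, 19.8 kcal/mol at B3LYP/6-31G(d), 6.6 kcal/mol at PBE0-D3(BJ)/def2-SVP, 10.8 kcal/mol at PBE0-D3(BJ)/def2-TZVP and 17.2 kcal/mol at ωB97M-V/def2-TZVP. Take the geometry's own level as your reference for each of these. For the first comparison, from B3LYP-D3(BJ)/def2-SVP to B3LYP/6-31G(d)//B3LYP-D3(BJ)/def2-SVP the barrier, counted from the separated molecules, rises by 10.9 kcal/mol; both barriers are in electronic energy in the gas phase. For the second, from B3LYP-D3(BJ)/def2-SVP to PBE0-D3(BJ)/def2-SVP//B3LYP-D3(BJ)/def2-SVP the barrier, counted from the separated molecules, falls by 2.3 kcal/mol; both barriers are in electronic energy in the gas phase. For the third, from B3LYP-D3(BJ)/def2-SVP to PBE0-D3(BJ)/def2-TZVP//B3LYP-D3(BJ)/def2-SVP the barrier, counted from the separated molecules, rises by 1.9 kcal/mol; both barriers are in electronic energy in the gas phase.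

What does a continuum medium do? Take acetonitrile: the barrier, counted from the separated molecules, moves by 0.9 kcal/mol on the way from the gas phase into a conductor-like polarizable continuum model of acetonitrile, at B3LYP-D3(BJ)/def2-SVP, in electronic energy: the two values count as about the same. With its second model, the barrier, counted from the separated molecules, rises by 1.8 kcal/mol on the way from the gas phase into the SMD (solvation model based on density) continuum model of acetonitrile, at B3LYP-D3(BJ)/def2-SVP, in electronic energy. Turn to toluene: the barrier, counted from the separated molecules, moves by 0.5 kcal/mol on the way from the gas phase into a conductor-like polarizable continuum model of toluene, at B3LYP-D3(BJ)/def2-SVP, in electronic energy: the two values count as about the same. Its second model completes the set: the barrier, counted from the separated molecules, rises by 1.7 kcal/mol on the way from the gas phase into the SMD (solvation model based on density) continuum model of toluene, at B3LYP-D3(BJ)/def2-SVP, in electronic energy.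

And where does the step lead? The step shows a -16.2 kcal/mol reaction energy at B3LYP-D3(BJ)/def2-SVP in the gas phase, in electronic energy, between the minima at the two ends of the path. The path ends with a -21.1 kcal/mol reaction energy at ωB97M-V/def2-TZVP//B3LYP-D3(BJ)/def2-SVP in the gas phase, in electronic energy, between the minima at the two ends of the path.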